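Notes to self, worked through from the structures. The forecaster had the structures, the bonds that change, the level and the medium, and it had no number from the calculation: no energy, no distance, no bond order.

The step: `c1cc([CH2:7][CH2:6][O:9][CH:4]=[O:8])ccn1>>[OH:8][CH:4]=[O:9].c1cc([CH:7]=[CH2:6])ccn1`. The step drawn here, read from left to right, is an ester pyrolysis (syn elimination of an acid from a carboxylic or carbonic ester).

Reading the drawing. A pyridine ring carries a two-carbon chain at the position opposite the ring nitrogen. C7 is the chain carbon on the ring and holds H7. C6 is the next carbon along and holds O9. O9 links to C4, and C4 carries the double-bonded O8 and a hydrogen of its own, so the ester is a formate. Across the arrow H7-O8 forms, while H7-C7 and C6-O9 break. C7-C6 rises to a double bond, O9-C4 rises to a double bond, and C4-O8 drops to a single bond. The products are the acid `[O:9]=[CH:4][OH:8]` and the alkene `[CH2:6]=[CH:7]c1ccncc1`, with the ring still on C7. At the transition state H7, C7, C6, O9, C4 and O8 form a ring of six atoms.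

The forecaster reasoned that the carbon-oxygen bond must stretch before the carbonyl oxygen becomes basic enough to take up the hydrogen. The forecaster thought the barrier would come from that need to stretch. The forecaster thought the pyridine ring on C7 should spread any partial positive character there, a mistaken premise, since in an ester pyrolysis that character builds on C6, while C7 tends to turn partly negative. The ring should also conjugate with the new double bond. The forecaster argued that both effects would bring the barrier down from that of a simple alkyl formate. On the mistaken premise of a positive C7, the ring nitrogen, which in fact probably helps by making H7 more acidic, was thought to work slightly against this. The forecaster judged that the help from the ring would still outweigh it. The forecaster concluded that the barrier should lie somewhat under that of an unactivated ester.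

For the geometry, C6-O9 should be stretched well past its normal length. The forecaster pictured H7 roughly midway between C7 and O8, with H7-O8 still moderately long. The forecaster reasoned that breaking and forming should be about equally far along, and it concluded that the transition state would be central.

Now the calculation. The path runs in one stage, and the saddle point has a single imaginary frequency of 1627i cm-1. Which bonds carry that mode? Of the stretching of the three forming and breaking bonds in the imaginary mode, H7-O8 makes up 49%, of the stretching of the three forming and breaking bonds in the imaginary mode, H7-C7 makes up 51%, and of the stretching of the three forming and breaking bonds in the imaginary mode, C6-O9 makes up 1%.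

Next, the distances, bond by bond. Take the forming bond: the optimised structures have an H7-O8 distance of 0.98 Å at the product end of the path and an H7-O8 distance of 1.25 Å at the transition state. The forecast of 1.32 Å for H7-O8 is 0.07 Å longer than the calculated value and counts as a hit. On the C7 side of the hydrogen there is an H7-C7 distance of 1.10 Å at the reactant end of the path and an H7-C7 distance of 1.38 Å at the transition state. The breaking carbon-oxygen bond runs from a C6-O9 distance of 1.44 Å at the reactant end of the path to a C6-O9 distance of 1.90 Å at the transition state. The forecast of 2.02 Å for C6-O9 is 0.12 Å longer than the calculated value and counts as a hit.

Distances alone are one measure, so bond orders come next. By bond order is meant the Wiberg bond order in the IAO basis, by charge the IAO charge, at B3LYP-D3(BJ)/def2-SVP. The forming bond shows a bond order of 0.42 for H7-O8 at the transition state. Of the two breaking bonds, the bond order of H7-C7 at the transition state, 0.40, and that of C6-O9, 0.45, are about the same. Along the heavy atoms of the ring stand a bond order of 1.31 for C7-C6 at the transition state, a bond order of 1.48 for O9-C4 and a bond order of 1.45 for C4-O8. The travelling hydrogen carries a charge of 0.16 e on H7 at the reactant end of the path and a charge of 0.29 e on H7 at the transition state. On the ester oxygen the calculation has a charge of -0.34 e on O9 at the reactant end of the path and a charge of -0.41 e on O9 at the transition state.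

How far has each bond come? H7-O8 has covered 52% of the way to its product bond order, H7-C7 has covered 58% of the way to its product bond order, and C6-O9 has covered 51% of the way to its product bond order. On average the three forming and breaking bonds stand at 54% of their change in bond order. The blind forecast that the transition state would be central holds: this is a central transition state.

Energies close these notes. Energies are given in free energy (harmonic, 1 M) at ωB97M-V/def2-TZVP//B3LYP-D3(BJ)/def2-SVP in the gas phase, unless something else is named, and a barrier is counted from the reactant at its lowest located minimum. Between the two sides of the arrow stands a reaction energy of 3.5 kcal/mol in free energy (harmonic, 1 M) between the separate, relaxed molecules of the two sides at ωB97M-V/def2-TZVP//B3LYP-D3(BJ)/def2-SVP in the gas phase. For the climb itself the calculation gives a barrier of 45.3 kcal/mol in free energy (harmonic, 1 M) above the reactant at its lowest located minimum at ωB97M-V/def2-TZVP//B3LYP-D3(BJ)/def2-SVP in the gas phase. The blind forecast of 42.0 kcal/mol for the barrier in free energy (harmonic, 1 M) above the reactant at its lowest located minimum at ωB97M-V/def2-TZVP//B3LYP-D3(BJ)/def2-SVP in the gas phase lies 3.3 kcal/mol under the calculated value.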